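Groups at the reacting atoms, read straight from the drawing, for me later: `O=[N+]([O-])c1ccc([C:5]#[N+:8][CH-:10]/[CH:7]=[CH:6]\[CH3:9])cc1>>O=[N+]([O-])c1ccc(/[CH:5]=[N:8]/[CH:10]=[CH:7]\[CH:6]=[CH2:9])cc1`. As drawn, from left to right, this step is a [1,6] shift of hydrogen from a methyl group, cis to the dipole on the far carbon of the vinyl group, to the nitrile carbon of a C-vinyl nitrile ylide, giving a 2-azatriene. Start at the receiving end. C5 bears the para-nitrophenyl ring and has no hydrogen in the reactant, and N8-C5 is drawn as a triple bond. N8 carries the formal positive charge. Its other neighbour, C10, is a CH carbon with the formal negative charge. Next along the chain come C7 and C6, two CH carbons joined by a double bond. C6 holds the methyl carbon C9, which carries H9 and two further hydrogens. The heavy-atom chain therefore runs C5, N8, C10, C7, C6, C9, six atoms in all, with five bonds between C9 and C5.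

H9 passes from C9 to C5: H9-C9 breaks and H9-C5 forms. The bonds of the chain are redrawn in the same step. C9-C6 rises to a double bond, C6-C7 drops to a single bond, and C7-C10 rises to a double bond. N8-C5 goes from triple as drawn to double. In the product, C5 is a CH carbon bearing the para-nitrophenyl ring, and C9 is a terminal methylene. The formal charges on N8 and C10 are gone from the drawing, and the chain of the product carries none.

One level serves throughout, B3LYP-D3(BJ)/def2-SVP, and the energies are electronic; every structure stays as optimised in the gas phase; a solvent model changes the energy alone; every barrier is taken from the reactant at its lowest located minimum. This step's barrier stands at 12.3 kcal/mol in the gas phase and at 14.0 kcal/mol in a conductor-like polarizable continuum model of acetonitrile: the change of medium shifts the barrier by +1.7 kcal/mol. In the class as counted, 166 steps, the barrier shifts by a median of +1.2 kcal/mol, in eight of ten steps by +0.8 kcal/mol to +1.5 kcal/mol; this step belongs to those counted and lies above that span. If a further step of this class is in question, the barrier in the gas phase plus 1.2 kcal/mol serves as the estimate of the one in the conductor-like model of acetonitrile; that estimate has a margin of 0.4 kcal/mol, the span's greatest distance from the median; what the margin covers is the shift's spread among the counted steps, not a model's error. For the step at hand, 12.3 kcal/mol plus 1.2 kcal/mol gives 13.5 kcal/mol, and the calculation in the conductor-like model of acetonitrile has 14.0 kcal/mol; the gap, 0.5 kcal/mol, lies outside the margin; without the 1.2 kcal/mol of the rule the gap is 1.7 kcal/mol.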